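`N#C/[CH:5]=[CH:3]/[CH:6]=[CH2:1].CC(C)[CH:8]=[O:9]`

Let us put the bonds on the board. C1-C8 forms and C5-O9 forms. Those are the two new bonds, and they join the diene `[CH2:1]=[CH:6]/[CH:3]=[CH:5]/C#N` to the aldehyde `CC(C)[CH:8]=[O:9]`. Inside the diene, C1-C6 drops to a single bond and C3-C5 drops to a single bond, while C6-C3 rises to a double bond. In the aldehyde, C8-O9 drops to a single bond. With labels the whole step is `N#C/[CH:5]=[CH:3]/[CH:6]=[CH2:1].CC(C)[CH:8]=[O:9]>>CC(C)[C@@H:8]1[CH2:1][CH:6]=[CH:3][C@@H:5](C#N)[O:9]1`.

What do we read off the drawing? The cyano group stands on C5, the carbon that meets the oxygen. The isopropyl group stands on C8, the carbon that meets the methylene end C1. The product `CC(C)[C@@H]1CC=C[C@@H](C#N)O1` is a six-membered ring with one oxygen in it. At the saddle point the reacting atoms form a ring of six atoms, and the approach we are looking at is the exo one.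

Now the questions. How high is the climb to that saddle point? And if we keep the geometries as they are and change only the level, what becomes of that height?

We need a convention before any energy goes on the board: unless something else is named, an energy here is an electronic energy at ωB97M-V/def2-TZVP on geometries from B3LYP-D3(BJ)/def2-SVP in the gas phase, and a barrier is counted from the separated molecules. On that footing the calculation finds a barrier of 29.9 kcal/mol in electronic energy above the separated molecules at ωB97M-V/def2-TZVP//B3LYP-D3(BJ)/def2-SVP in the gas phase.

Next we keep the same structures and set all the levels side by side: the barrier in electronic energy above the separated molecules in the gas phase, always with the saddle point and the minima on both sides as optimised at B3LYP-D3(BJ)/def2-SVP, comes to 25.2 kcal/mol at B3LYP-D3(BJ)/def2-SVP, 32.5 kcal/mol at B3LYP/6-31G(d), 23.1 kcal/mol at PBE0-D3(BJ)/def2-SVP, 28.2 kcal/mol at ωB97X-D/def2-SVP and 29.9 kcal/mol at ωB97M-V/def2-TZVP.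

We now take each one against the level that made the geometries. For the first of them, going from B3LYP-D3(BJ)/def2-SVP to B3LYP/6-31G(d)//B3LYP-D3(BJ)/def2-SVP, in electronic energy in the gas phase, raises the barrier, counted from the separated molecules, by 7.2 kcal/mol. For the next functional, going from B3LYP-D3(BJ)/def2-SVP to PBE0-D3(BJ)/def2-SVP//B3LYP-D3(BJ)/def2-SVP, in electronic energy in the gas phase, lowers the barrier, counted from the separated molecules, by 2.1 kcal/mol. And for the remaining one in the small basis, going from B3LYP-D3(BJ)/def2-SVP to ωB97X-D/def2-SVP//B3LYP-D3(BJ)/def2-SVP, in electronic energy in the gas phase, raises the barrier, counted from the separated molecules, by 2.9 kcal/mol.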